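`C/[CH:5]=[CH:6]/CC#N.Clc1ccc([C:9](=[O:10])[O:1][OH:8])cc1`

Three bonds have to be made, C5-O8, C6-O8 and H8-O10, and two have to be broken, O8-H8 and O8-O1, in this drawing: `C/[CH:5]=[CH:6]/CC#N.Clc1ccc([C:9](=[O:10])[O:1][OH:8])cc1>>C[C@@H:5]1[C@@H:6](CC#N)[O:8]1.Clc1ccc([C:9]([OH:10])=[O:1])cc1`. The step drawn here, read from left to right, is an epoxidation of an alkene by a peracid (the Prilezhaev reaction).

The left side holds two molecules. The alkene is a short nitrile. C5 carries a methyl group and one hydrogen; C6 carries one hydrogen and a methylene group, and that methylene group bears the cyano group. These two substituents are drawn trans across the double bond between C5 and C6. The oxidant is para-chloroperoxybenzoic acid. Its C9 is attached to the chlorinated benzene ring, is double-bonded to O10 and single-bonded to O1, and the chain runs on from O1 to O8 and then to H8.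

The right side also holds two molecules. O8 leaves O1 and H8 and is bonded to both C5 and C6 in the product, and C5-C6 drops to a single bond. That product is an epoxide, a three-membered ring of two carbons and one oxygen, with the stereochemistry of both ring carbons drawn. The methyl group and the cyanomethyl group are its two substituents. H8 passes from O8 to O10, making O10 a hydroxyl oxygen. O1-C9 rises to a double bond, and C9-O10 drops to a single bond. The second product is para-chlorobenzoic acid.

Electronic energies in the gas phase are used throughout; both levels are run on one set of geometries, from B3LYP-D3(BJ)/def2-SVP; a reaction energy is the difference between the separate, relaxed molecules of the two sides. This step's reaction energy reads -55.0 kcal/mol at M06-2X/def2-TZVP and -52.2 kcal/mol at ωB97M-V/def2-TZVP; the shift is +2.8 kcal/mol. Within the class, over 503 counted steps, the median shift is +3.1 kcal/mol, with eight of ten between +2.5 kcal/mol and +3.8 kcal/mol; this step is among those counted and lies inside that span. Given a further step of the class, its reaction energy at M06-2X/def2-TZVP plus 3.1 kcal/mol stands for the one at ωB97M-V/def2-TZVP; the margin is 0.7 kcal/mol, as far as that span reaches from the median; it is the shift's spread that the margin measures: how near either level comes to the true value is another matter. Applied to this step, the rule turns -55.0 kcal/mol into -51.9 kcal/mol (plus 3.1 kcal/mol); the value computed at ωB97M-V/def2-TZVP is -52.2 kcal/mol, 0.3 kcal/mol away, inside the margin.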